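A: Start with the bonds that change in `O=[C:4]1[CH:6]=[C:8](c2ccccc2F)[C@H:3]1Cl>>O=[C:4]=[CH:6]/[C:8](c1ccccc1F)=[CH:3]/Cl`. C4-C3 breaks. C4-C6 rises to a double bond, C8-C3 rises to a double bond, and C6-C8 drops to a single bond.

B: Does any pair of atoms that were apart become bonded?

A: None does. The one connection lost is C4-C3, and the others change in order.

B: What do the structures say about the ring and its groups?

A: The left side has a four-membered ring of C3, C4, C6 and C8, with the carbonyl oxygen on C4, chlorine on C3 and the fluorophenyl group on C8. On the right side a chain runs from the oxygen through C4, C6 and C8 to C3. C4 ends up bonded to the oxygen and to C6 alone, and C3 to C8, chlorine and hydrogen.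

A: The step drawn here, read from left to right, is an electrocyclic ring opening of a cyclobutenone to a vinylketene.

B: Where was the geometry found?

A: The saddle point and the minima on both sides were optimised at B3LYP-D3(BJ)/def2-SVP in the gas phase. Each other level is a single point on those geometries.

B: Then the questions are open. How high does the saddle point stand above the reactant, where does the product side lie, and how far does each number differ from level to level?

A: What follows is electronic energy at B3LYP-D3(BJ)/def2-SVP in the gas phase wherever nothing else is named, with each barrier counted from the reactant at its lowest located minimum. The calculation finds a 25.0 kcal/mol barrier in electronic energy above the reactant at its lowest located minimum at B3LYP-D3(BJ)/def2-SVP in the gas phase. The step as a whole comes with a 4.7 kcal/mol reaction energy in electronic energy between the separate, relaxed molecules of the two sides at B3LYP-D3(BJ)/def2-SVP in the gas phase.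

B: Take the dispersion term away and keep the basis set. What comes out?

A: That single point carries a 25.7 kcal/mol barrier in electronic energy above the reactant at its lowest located minimum at B3LYP/def2-SVP//B3LYP-D3(BJ)/def2-SVP in the gas phase. The step as a whole comes with a 5.2 kcal/mol reaction energy in electronic energy between the separate, relaxed molecules of the two sides at B3LYP/def2-SVP//B3LYP-D3(BJ)/def2-SVP in the gas phase.

B: And what does the dispersion term do to the barrier?

A: At B3LYP-D3(BJ)/def2-SVP, in electronic energy, the D3(BJ) dispersion term moves the barrier, counted from the reactant at its lowest located minimum, by 0.6 kcal/mol, which counts as about the same.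

B: Next, a different basis set, with the dispersion term still absent.

A: This single point carries a 26.3 kcal/mol barrier in electronic energy above the reactant at its lowest located minimum at B3LYP/6-31G(d)//B3LYP-D3(BJ)/def2-SVP in the gas phase. For the whole step it has a 7.4 kcal/mol reaction energy in electronic energy between the separate, relaxed molecules of the two sides at B3LYP/6-31G(d)//B3LYP-D3(BJ)/def2-SVP in the gas phase. Going from B3LYP-D3(BJ)/def2-SVP to B3LYP/6-31G(d)//B3LYP-D3(BJ)/def2-SVP, in electronic energy in the gas phase, raises the barrier, counted from the reactant at its lowest located minimum, by 1.3 kcal/mol.

B: And the remaining level, with another functional and another basis set?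

A: There the calculation has a 28.1 kcal/mol barrier in electronic energy above the reactant at its lowest located minimum at ωB97M-V/def2-TZVP//B3LYP-D3(BJ)/def2-SVP in the gas phase. For the whole step it has a 5.0 kcal/mol reaction energy in electronic energy between the separate, relaxed molecules of the two sides at ωB97M-V/def2-TZVP//B3LYP-D3(BJ)/def2-SVP in the gas phase. Going from B3LYP-D3(BJ)/def2-SVP to ωB97M-V/def2-TZVP//B3LYP-D3(BJ)/def2-SVP, in electronic energy in the gas phase, raises the barrier, counted from the reactant at its lowest located minimum, by 3.1 kcal/mol.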